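Which bonds have to be made and broken in `CC(=O)O[C:5]([CH-:10][N+:8]#[C:9]C)=[C:2](C)[CH3:3]>>CC(=O)O/[C:5](=[CH:10]/[N:8]=[CH:9]/C)[C:2](C)=[CH2:3]`?

H3-C9 has to be made and H3-C3 has to be broken. The step drawn here, read from left to right, is a [1,6] shift of hydrogen from a methyl group, cis to the dipole on the far carbon of the vinyl group, to the nitrile carbon of a C-vinyl nitrile ylide, giving a 2-azatriene.

Start with the reactant, the nitrile ylide. C10 holds one hydrogen and a formal negative charge, and N8 holds a formal positive charge. A nitrogen-carbon triple bond ends in C9, which bears a methyl group. The vinyl part runs from C5, which carries an acetoxy group, to C2, which carries two methyl groups. C3 is the carbon of one of these methyl groups, and H3 is one of its three hydrogens.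

Counting along the drawing from the carbon that loses H3 to the carbon that receives it gives a chain of six atoms: C3, C2, C5, C10, N8 and C9.

Now the product. The former H3 sits on C9, which keeps its methyl group and now has a double bond to nitrogen in place of the triple bond. C3-C2 rises to a double bond, and C3 becomes a methylene end. C5-C10 rises to a double bond, and C2-C5 drops to a single bond. The formal charges drawn at C10 and N8 are gone, and the product is drawn as a neutral molecule with no charges at any atom.

A reaction energy here is the product side's energy less the reactant side's, taken between the reactant and the product, each at its lowest located minimum; throughout this class one molecule becomes another; a single level serves throughout, B3LYP-D3(BJ)/def2-SVP in the gas phase, for geometries and harmonic frequencies too; for the free energies every species is an ideal gas at 1 atm and 298.15 K; the entropy term is minus the temperature times the change of entropy, product side less reactant side, a plus sign for entropy lost. This step's reaction energy: -21.5 kcal/mol in electronic energy, -19.0 kcal/mol in free energy; the correction is +2.5 kcal/mol. The entropy term, taken alone, is +2.0 kcal/mol: the number of molecules does not change, so translation stays and most of rotation too; beside the entropy term stands +0.5 kcal/mol of zero-point energy and thermal enthalpy. Over all 17,607 computed steps in which one molecule becomes another, whatever their class, none larger than 26 non-hydrogen atoms, +0.1 kcal/mol is the median correction, and from -1.6 kcal/mol to +3.1 kcal/mol lie four in five; for any such step of a class not counted here the rule by the count of molecules lets the electronic reaction energy stand as the estimate; margin 3.0 kcal/mol. In this class by itself 166 steps are counted: a median correction of +2.2 kcal/mol, with four in five from +1.3 kcal/mol to +3.2 kcal/mol; the step told here stands inside that range. The reaction energy in free energy of a further step of this class is estimated as its electronic reaction energy plus 2.2 kcal/mol, the margin being 1.0 kcal/mol (how far that range reaches from its median: at least four in five of the counted steps stay within that margin); both margins are on the correction between the two kinds of energy, neither on the level's own error. Here the rule by the count of molecules leaves -21.5 kcal/mol as it stands, and the calculation gives -19.0 kcal/mol: a gap of 2.5 kcal/mol, inside that rule's margin of 3.0 kcal/mol. With the class known, -21.5 kcal/mol plus 2.2 kcal/mol comes to -19.3 kcal/mol, which leaves 0.3 kcal/mol to the computed -19.0 kcal/mol, inside the class's margin of 1.0 kcal/mol; of the two the class's rule lands nearer.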